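`C[N+:7](=[CH2:1])[CH2-:8].COC[CH:6]=[CH2:9]>>COC[C@H:6]1[CH2:8][N:7](C)[CH2:1][CH2:9]1`

`C[N+:7](=[CH2:1])[CH2-:8].C[CH:6]=[CH2:9]>>C[N:7]1[CH2:1][CH2:9][C@H:6](C)[CH2:8]1`

The pair shown is made of two reactions of a single class: from left to right as drawn, a 1,3-dipolar cycloaddition of an azomethine ylide to an alkene each time.

The methoxymethyl member and the methyl member have the same azomethine ylide on the left-hand side: N7 bears a methyl group and a positive formal charge, with a double bond to C1 and a single bond to C8, and C8 bears the negative formal charge. The partner of the ylide is an alkene with a double bond between C6 and C9, and C9 is a methylene end. The right-hand side of each reaction holds one product, a saturated ring of five atoms: N7, C1, C9, C6 and C8. Two bonds are new there, C1-C9 and C8-C6. C1-N7 drops to a single bond, C9-C6 drops to a single bond, and both formal charges are gone. The one group that is changed is a methoxymethyl group in the methoxymethyl member and a methyl group in the methyl member. On each side of each reaction, that group is bonded directly to C6, an atom whose bonds change.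

A reaction energy is, for both members, the difference between the separate, relaxed molecules of the two sides, left-hand side subtracted from right-hand side; reaction energies are ranked with their signs, the more negative being the lower, and not ranked at 1.0 kcal/mol or less apart; the level B3LYP-D3(BJ)/def2-SVP and the gas phase are common to the four reaction energies; the same structures, optimised at B3LYP-D3(BJ)/def2-SVP, are used for both kinds of energy, and the harmonic frequencies come from that level; zero-point correction means adding, for each molecule, the energy that its harmonic vibrations keep at absolute zero. In electronic energy, -71.8 kcal/mol is computed as the reaction energy of the methoxymethyl member, -69.1 kcal/mol as that of the methyl member; the difference comes to 2.7 kcal/mol, and the lower value belongs to the methoxymethyl member. The reaction energies in the zero-point-corrected energy are -65.4 kcal/mol (the methoxymethyl member) and -62.5 kcal/mol (the methyl member); the methoxymethyl member's reaction energy is the lower of the two, by 2.9 kcal/mol. The difference, the methyl member's reaction energy less the methoxymethyl member's, is what a formal exchange would cost or give: the methyl member's reaction forwards together with the methoxymethyl member's backwards. The methoxymethyl member's reaction energy shifts by +6.4 kcal/mol between electronic energy and the zero-point-corrected energy; the methyl member's shifts by +6.6 kcal/mol; that takes the difference from +2.7 kcal/mol to +2.9 kcal/mol: a change of 0.2 kcal/mol. For this class the count runs over 381 pairs, which draw on 354 reactions: by size, reaction energies shift by 5.2 kcal/mol in the median and differences change by 0.3 kcal/mol; eight in ten differences change by no more than 0.6 kcal/mol; for the 298 pairs that can be ranked in electronic energy, the ranking in the zero-point-corrected energy is the same in 289, reversed in none and too close to call in 9; this pair is part of that count. On a further pair from this class, no correction is applied: the difference in electronic energy is taken over in the zero-point-corrected energy, and eight times out of ten that misses by 0.6 kcal/mol or less; of the 298 ranked pairs the ranking survives in 289; the 0.3 kcal/mol of a difference compares with 5.2 kcal/mol for a reaction energy on its own: at least double; the 0.6 kcal/mol reflects how the differences scatter, not how accurate the harmonic treatment is. Held against that rule, this pair's difference changes by 0.2 kcal/mol, within the rule's 0.6 kcal/mol; in electronic energy as in the zero-point-corrected energy, the lower reaction energy belongs to the methoxymethyl member.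

How often such an estimate holds was counted on some computed cases of the class; for further cases it may hold less often.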